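I start with what the forecaster had. It could see the structures, the bonds that change, the level and the medium. It could see no number of the calculation: no energy, no length, no bond order. I take the same place and look at the step as drawn: `O=[S@:6]1[O:2][CH2:5][CH:3]=[CH:8][C@H:1]1c1cccc(Cl)c1>>O=[S:6]=[O:2].Clc1cccc(/[CH:1]=[CH:8]/[CH:3]=[CH2:5])c1`.

As drawn, from left to right, this step is a retro-hetero-Diels-Alder loss of sulfur dioxide from a sultine to a diene.

I read the left side first. The ring has six atoms: S6, O2, C5, C3, C8 and C1. S6 also bears a second oxygen outside the ring. C1 bears the chlorophenyl group. C3 and C8 share the one double bond of the ring. Now the right side. S6 has left with O2 and its other oxygen, and the four carbons stand in an open chain with the aryl group at its end. So two bonds break: C1-S6 and C5-O2. C8-C3 drops to a single bond. C1-C8, C3-C5 and O2-S6 each rise to a double bond. That is my inventory, and it is all the drawing gives me.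

Now the forecaster's reasoning, which I keep apart from the numbers. The forecaster pictured negative charge building on the departing sulfur-oxygen fragment and positive charge on the diene. The forecaster reasoned that C1 was benzylic and allylic. The forecaster argued that the chloroaryl group would spread the positive character. So C1-S6 should be markedly stretched at the transition state. The forecaster judged C5-O2 to be stronger and less assisted, so that bond should stretch proportionally less. The forecaster reasoned that the cyclic ester would be weakly bound. The products would gain a conjugated diene and a very stable small molecule. The forecaster inferred a figure for the barrier from these points. The forecaster concluded that the transition state would be central.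

Now I turn to the calculation, and I fix its terms first. The level is ωB97M-V/def2-TZVP//B3LYP-D3(BJ)/def2-SVP in the gas phase and the energies are given in electronic energy with zero-point energy, unless something else is named; a barrier is counted from the reactant at its lowest located minimum. The path has a single stage.

How high is the climb? The calculation gives a barrier in electronic energy with zero-point energy above the reactant at its lowest located minimum at ωB97M-V/def2-TZVP//B3LYP-D3(BJ)/def2-SVP in the gas phase that comes to 22.0 kcal/mol. The blind forecast of 20.0 kcal/mol for the barrier in electronic energy with zero-point energy above the reactant at its lowest located minimum at ωB97M-V/def2-TZVP//B3LYP-D3(BJ)/def2-SVP in the gas phase was 2.0 kcal/mol too low, which counts as a hit. I note the whole step as well, with a 2.8 kcal/mol reaction energy in electronic energy with zero-point energy between the separate, relaxed molecules of the two sides at ωB97M-V/def2-TZVP//B3LYP-D3(BJ)/def2-SVP in the gas phase.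

Next comes the geometry, one breaking bond at a time. I take the sulfur side. The computed path starts with C1-S6 measuring 1.90 Å at the reactant end of the path and then shows C1-S6 measuring 2.37 Å at the transition state. The forecast of 2.40 Å for C1-S6 was 0.03 Å too long, which counts as a hit.

I move to the oxygen side. Here I find C5-O2 measuring 1.43 Å at the reactant end of the path, and then C5-O2 measuring 1.89 Å at the transition state. The forecast of 2.10 Å for C5-O2 was 0.21 Å too long. Still, relative to its starting length, C5-O2 has stretched more than C1-S6, so the guess that it would stretch proportionally less does not hold.

Lengths are done, so I go on to bond orders. Bond orders are Wiberg bond orders in the IAO basis and charges are IAO charges, at B3LYP-D3(BJ)/def2-SVP. Of the breaking pair, the bond order of C1-S6 at the transition state, 0.34, is smaller than that of C5-O2, 0.46. The carbon chain carries C1-C8 with a bond order of 1.34 at the transition state, C3-C5 with a bond order of 1.37 and C8-C3 with a bond order of 1.48. Between the ring oxygen and sulfur stands O2-S6 with a bond order of 1.09.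

One question is left: where on the path does this saddle point lie? C1-S6 has made 59% of its change in bond order, and C5-O2 has made 52% of its change in bond order. On average the two breaking bonds stand at 56% of their change in bond order. The blind forecast that the transition state would be central holds: this is a central transition state.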